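`C/[C:6](=[N:5]/[CH:8]=[CH:1]\O)[CH2:4]C`

Which groups sit at the reacting atoms? Look at the drawing, and you find a methyl group and an ethyl group on C6, the ethyl group joined through its methylene carbon C4, and a hydroxyl group on C1: `C/[C:6](=[N:5]/[CH:8]=[CH:1]\O)[CH2:4]C>>C[C-:6]=[N+:5]=[CH:8][CH:1](O)[CH2:4]C`. A carbon-carbon bond forms, a carbon-carbon bond breaks, a carbon-nitrogen single bond becomes a double bond and a carbon-carbon double bond becomes a single bond: this pattern the step shares with the other members of its class, steps that start from one molecule, all from a public data set, all recomputed alike. Of a structure only the changing bonds, and which of them have an atom in common, decide on membership; 9 non-hydrogen atoms is the largest member's size. What kind of molecule do you have on the left? It is an open chain with no ring: an imine, with C6 doubly bonded to N5, and on that nitrogen an enol unit, in which C8 is doubly bonded to C1. C8 and C1 each carry one hydrogen, and C1 also carries the hydroxyl group. C6 and C1 are linked through N5 and C8, so the ethyl group changes place between the two ends of that stretch. Which bonds change? C4-C6 breaks and C4-C1 forms. C1-C8 drops to a single bond, and C8-N5 rises to a double bond. And what is new on the right? C1 now bears the ethyl group, the hydroxyl group and one hydrogen. N5 has a double bond on each side and a formal plus charge, and C6, with its methyl group, bears a formal minus charge. The geometries come from B3LYP-D3(BJ)/def2-SVP; the barriers, electronic energies in the gas phase, count from the minimum at the reactant end of the path. The barrier of this step: 93.3 kcal/mol at M06-2X/def2-TZVP; 92.7 kcal/mol at ωB97M-V/def2-TZVP; the move, -0.6 kcal/mol. Over 38 steps of the class, computed alike, that change has a median of +0.4 kcal/mol; its middle eight tenths run from -1.2 kcal/mol to +1.5 kcal/mol: this step lies inside that span. A small median move, +0.4 kcal/mol: the allowance is what to mind; for a next step computed alike expect the barrier at ωB97M-V/def2-TZVP within 1.6 kcal/mol of its barrier at M06-2X/def2-TZVP plus the class's median: in the class itself that held for eight of ten or more of the steps. Left as it stands, this step's 93.3 kcal/mol at M06-2X/def2-TZVP lies 0.6 kcal/mol from its barrier at ωB97M-V/def2-TZVP; adding the median gives 93.7 kcal/mol and leaves 1.0 kcal/mol: within the allowance; on this step the median added makes the miss larger, not smaller. This step is one of the 38 steps counted.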